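How high is the climb when two open-chain molecules close one ring between them?

The step as drawn is `C[Si](C)(C)C[C:6]#[N+:7][CH2-:1].N#CC[N:2]=[CH2:4]>>C[Si](C)(C)C[C:6]1=[N:7][CH2:1][N:2](CC#N)[CH2:4]1`. As drawn, from left to right, this step is a 1,3-dipolar cycloaddition of a nitrile ylide to an imine. Partner A is `[CH2-:1][N+:7]#[C:6]C[Si](C)(C)C`, which bears C1, C6 and N7, and partner B is `[CH2:4]=[N:2]CC#N`, which bears N2 and C4.

What has to change? Two bonds form, C6-C4 and C1-N2, while C4-N2 drops to a single bond and C6-N7 drops from a triple to a double bond. The product holds a five-membered ring. C6 carries a methylene group that bears the trimethylsilyl group, N2 carries a cyanomethyl group, and C1 and C4 are bare methylene ends.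

How long are the new bonds at the saddle point, and how long at the end of the path? The optimised saddle point has C6-C4 at 2.20 Å and C1-N2 at 2.65 Å at the transition state and a single imaginary frequency of 205i cm-1. The closed ring has a C6-C4 distance of 1.52 Å at the product end of the path and a C1-N2 distance of 1.48 Å.

By bond order is meant the Wiberg bond order in the IAO basis, by charge the IAO charge, at B3LYP-D3(BJ)/def2-SVP. How far has each new bond come at the saddle point? C6-C4 has covered 29% of the way to its product bond order at the transition state, and C1-N2 has covered 15% of the way to its product bond order. The bonds already present in the partners stand at a bond order of 1.65 for C4-N2 and a bond order of 1.54 for C1-N7. The saddle point is early.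

Which partner gives electrons as the bonds begin? Partner A has given up 0.24 e of charge at the transition state, and partner B has taken up 0.24 e of charge at the transition state. On the orbital side, the gap from the HOMO of partner A to the LUMO of partner B at B3LYP-D3(BJ)/def2-SVP, 4.2 eV, is smaller than the gap from the HOMO of partner B to the LUMO of partner A at B3LYP-D3(BJ)/def2-SVP, 7.7 eV.

Now the energies: unless something else is named, barriers are counted from the complex of the two partners and given in enthalpy, in the gas phase, at ωB97M-V/def2-TZVP//B3LYP-D3(BJ)/def2-SVP. What does it cost to bend each partner into its shape at the saddle point? The electronic distortion energy of partner A at B3LYP-D3(BJ)/def2-SVP in the gas phase, 7.9 kcal/mol, and that of partner B, 7.1 kcal/mol, are about the same. Against that cost stands an electronic interaction energy of -21.4 kcal/mol between the two distorted partners at the transition state at B3LYP-D3(BJ)/def2-SVP in the gas phase.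

How high is the barrier? The calculation gives a barrier of 3.9 kcal/mol in enthalpy above the complex of the two partners at ωB97M-V/def2-TZVP//B3LYP-D3(BJ)/def2-SVP in the gas phase.

Where does the step end? It comes out with a reaction energy that comes to -61.7 kcal/mol in enthalpy between the minima at the two ends of the path at ωB97M-V/def2-TZVP//B3LYP-D3(BJ)/def2-SVP in the gas phase.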